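Start with the groups beside the axis. In `[NH:1]([c:6]1c[nH]c2ccccc21)[C:4](=[O:3])C(=[O:5])Nc1ccccc1`, compound P, C4 carries O3 and a second carbonyl group, whose carbon bears O5 and a nitrogen with a phenyl ring, while N1 carries H1 and C6, a ring carbon of an indole. In `O=C(OC)c1c(c([c:7]([NH:11][C:10](=[O:9])[CH2:8]Oc2cc3c(nccc3)cc2)s1)C(=O)OCC)C`, compound Q, C10 carries O9 and C8, a methylene that leads through an ether oxygen to a quinoline, while N11 carries H11 and C7, a thiophene carbon bonded to the sulfur and to a ring carbon bearing an ethyl ester.

The step, each time, is a rotation about the bond from carbon to nitrogen in an N-aryl amide. At the axis the pattern is shared: a carbonyl carbon on one end, and on the other a nitrogen with one hydrogen and one aromatic carbon. The differences there lie on the carbonyl side, a second carbonyl group against a methylene, and in the ring on nitrogen, indole against thiophene. The neural network potential OrbMol v2 gave coordinates and energies.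

Take the oxalyl amide first. Before the turn C6 of compound P stands on the side of O3, and after the turn H1 does. C4-N1 of compound P reads 1.43 Å in the transition structure, against 1.34 Å before the turn and 1.35 Å after the turn. O5 sits on the carbon bonded to C4, and H1 sits on N1, which makes the next contact worth following. The contact H1···O5 of compound P moves from 2.2 Å through 3.4 Å in the transition state to 3.9 Å. A turn about N1-C6 of compound P comes with the motion. The potential was fitted to ωB97M-V with def2-TZVPD.

Now the thiophene amide, where the same swap plays out at the nitrogen. C7 and H11 of compound Q trade places: C7 is on the side of O9 before the turn, H11 after the turn. Before the turn the dihedral angle O9-C10-N11-H11 of compound Q is about 180°, at the saddle point 74°, after the turn about 5°. The dihedral angle O9-C10-N11-C7 of compound Q moves from about 0° through -73° at the saddle point to about -175°. At the saddle point both groups on N11 of compound Q lean toward O9, one on each face of the carbonyl plane. C10-N11 of compound Q reads 1.44 Å in the transition state, against 1.37 Å before the turn and 1.39 Å after the turn. At the transition state the angle sum at N11 of compound Q comes to about 350°; it is 360° before the turn and 360° after the turn. C10-O9 of compound Q is 1.21 Å before the turn, 1.19 Å in the transition state and 1.20 Å after the turn. C10-C8 of compound Q moves from 1.53 Å through 1.51 Å in the transition structure to 1.52 Å. Each molecule has a single located saddle point here, and others may exist.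

Now to the cost of each turn. Values are gas-phase electronic energy, counted from the starting form. The indole amide pays a 27.4 kcal/mol barrier for compound P, and the thiophene amide passes through a saddle point 16.5 kcal/mol above the start for compound Q. Each barrier comes from one starting conformer only. The second minimum of compound Q sits 6.5 kcal/mol above the first. That leaves a return barrier of compound Q of 10.0 kcal/mol. From compound Q to compound P the barrier goes up by 10.9 kcal/mol. The second minimum of compound P sits 9.2 kcal/mol above the first. These molecules differ in more than the groups beside the axis.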